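A: Here is the step: `c1c2c3c(c4c(ccc5c4C[N:2](C4CC4)CO5)o3)c(=O)oc2cc(c1)O.[CH3:3][Br:6]>>O=c1oc2cc(O)ccc2c2oc3ccc4c(c3c12)C[N@+:2](C1CC1)([CH3:3])CO4.[Br-:6]`. In the substrate, N2 carries a cyclopropyl ring and two methylene groups, one bonded to a ring carbon and the other to a ring oxygen. In the bromomethane, C3 carries three hydrogens and Br6.

B: Which bonds must change?

A: N2-C3 forms and C3-Br6 breaks. In the product N2 has four carbon substituents and a positive formal charge, and Br6 is a bromide anion. The change drawn is a halide displacement at carbon by a tertiary amine.

B: What is the barrier, and does one number describe it? Which kind of energy do we quote, and which zero?

A: Then a convention: barriers start from the separate molecules, in gas-phase electronic energy, where nothing else is named. Coordinates and energies are those of the neural network potential OrbMol v2. The step faces a barrier that comes to 28.6 kcal/mol in electronic energy above the separated molecules. The barrier rests on a single initial conformer.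

B: That is the bare electronic energy. What happens with free energy, and how are the soft vibrations treated?

A: The treatment of low modes after Grimme places each vibration's entropy between that of a harmonic oscillator and that of a free rotor, closer to the rotor the softer the vibration, while zero-point energy and enthalpy stay harmonic. With that treatment the step faces a barrier that comes to 41.7 kcal/mol in free energy (298 K, 1 atm, low modes after Grimme) above the separate molecules. In free energy, the barrier from the separated molecules stands 13.1 kcal/mol above its value in electronic energy.

B: And the zero? Must the count begin with the two molecules apart?

A: The calculation offers a second zero. The saddle point also carries a barrier that comes to 31.5 kcal/mol in electronic energy above the complex of the two partners. The electronic barrier is 2.9 kcal/mol higher from the complex of both partners than from the separated molecules. The same saddle point carries a barrier that comes to 35.0 kcal/mol in free energy above the complex of both partners. The potential approximates ωB97M-V with def2-TZVPD.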